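Two bonds have to be made between `Fc1ccc([N:5]=[N+:3]=[N-:7])cc1` and `FC(F)(F)C[C:9]#[CH:2]`: one from N5, the nitrogen that carries the fluorophenyl ring, and one from N7, the terminal nitrogen of the chain N5, N3, N7. Each goes to one end of the triple bond C9-C2. And what has to be broken? No bond has to break outright; the atoms that are joined in the two molecules stay joined in the ring. Now look at the two carbons. C9 carries the methylene group with the trifluoromethyl group behind it, and C2 carries a hydrogen.

How many ways can you pair two nitrogens with two carbons? Two, and that is your fork. On the path named substituted carbon at substituted nitrogen, drawn as `Fc1ccc([N:5]=[N+:3]=[N-:7])cc1.FC(F)(F)C[C:9]#[CH:2]>>Fc1ccc(-[n:5]2[n:3][n:7][cH:2][c:9]2CC(F)(F)F)cc1`, N5-C9 forms and N7-C2 forms. On the path named substituted carbon at terminal nitrogen, drawn as `Fc1ccc([N:5]=[N+:3]=[N-:7])cc1.FC(F)(F)C[C:9]#[CH:2]>>Fc1ccc(-[n:5]2[n:3][n:7][c:9](CC(F)(F)F)[cH:2]2)cc1`, N5-C2 forms and N7-C9 forms. Same atoms, crossed partners.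

You now have three open questions. How far have the new bonds come at each transition state? How high is each barrier? And what tells the two saddle points apart?

Before we go on, you need the convention for what follows: the bond orders are of Wiberg's kind, in the IAO basis and the charges are IAO charges, at B3LYP-D3(BJ)/def2-SVP. Along each path the computed orders of N3-N7 and C9-C2 go down.

Take the substituted carbon at substituted nitrogen path. Its saddle point has 2.24 Å for N5-C9 and 2.10 Å for N7-C2 at the transition state of the substituted carbon at substituted nitrogen path. Now cross the partners, and the optimised structure has 2.19 Å for N5-C2 and 2.17 Å for N7-C9 at the transition state of the substituted carbon at terminal nitrogen path.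

Next come the energies, and here is the setting: the setting, unless another is named: electronic energy, ωB97M-V/def2-TZVP//B3LYP-D3(BJ)/def2-SVP, the gas phase, with a barrier measured from the separated molecules. How high are the two barriers? The barrier in electronic energy above the separated molecules at ωB97M-V/def2-TZVP//B3LYP-D3(BJ)/def2-SVP in the gas phase on the substituted carbon at substituted nitrogen path, 19.2 kcal/mol, and that on the substituted carbon at terminal nitrogen path, 19.1 kcal/mol, are about the same. Put as a gap, the barrier in electronic energy above the separated molecules at ωB97M-V/def2-TZVP//B3LYP-D3(BJ)/def2-SVP in the gas phase of the substituted carbon at terminal nitrogen path and that of the substituted carbon at substituted nitrogen path lie 0.1 kcal/mol apart, which counts as about the same. What verdict can you give? The substituted carbon at terminal nitrogen path and the substituted carbon at substituted nitrogen path lie too close to name a winner.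

What, then, tells the two saddle points apart? Begin with the new bonds on each path. N7-C2 at the transition state of the substituted carbon at substituted nitrogen path, 2.10 Å, is shorter than N5-C9, 2.24 Å. Turn to the crossed path, where N5-C2 at the transition state of the substituted carbon at terminal nitrogen path, 2.19 Å, and N7-C9, 2.17 Å, are about the same. As for progress on that path, N7-C9 and N5-C2 are about equally far along at the transition state of the substituted carbon at terminal nitrogen path. And where do the saddle points stand along the way to the products? The transition state is early in both paths.

What do the charges add? Follow C9 across the pair: you find a charge of -0.01 e on C9 at the transition state of the substituted carbon at substituted nitrogen path beside a charge of -0.04 e on C9 at the transition state of the substituted carbon at terminal nitrogen path. For C2 the pair is a charge of -0.20 e on C2 at the transition state of the substituted carbon at substituted nitrogen path and a charge of -0.17 e on C2 at the transition state of the substituted carbon at terminal nitrogen path. Do the same with the nitrogens, and N5 gives a charge of -0.19 e on N5 at the transition state of the substituted carbon at substituted nitrogen path beside a charge of -0.17 e on N5 at the transition state of the substituted carbon at terminal nitrogen path. N7 gives a charge of -0.13 e on N7 at the transition state of the substituted carbon at substituted nitrogen path beside a charge of -0.15 e on N7 at the transition state of the substituted carbon at terminal nitrogen path.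

And the two products, `Fc1ccc(-n2nncc2CC(F)(F)F)cc1` and `Fc1ccc(-n2cc(CC(F)(F)F)nn2)cc1`? The reaction energy in electronic energy between the separate, relaxed molecules of the two sides at ωB97M-V/def2-TZVP//B3LYP-D3(BJ)/def2-SVP in the gas phase on the substituted carbon at terminal nitrogen path, -74.0 kcal/mol, is lower than that on the substituted carbon at substituted nitrogen path, -72.1 kcal/mol.

Finally, take the barriers at the level of the optimised geometries, where the barrier in electronic energy above the separated molecules at B3LYP-D3(BJ)/def2-SVP in the gas phase on the substituted carbon at substituted nitrogen path, 13.4 kcal/mol, and that on the substituted carbon at terminal nitrogen path, 13.6 kcal/mol, are about the same.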